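On seeing `CC(=O)[C:7]1=[CH:6][C@@H:3](C)[S:9](=O)(=O)[CH2:5]1>>CC(=O)[C:7](/[CH:6]=[CH:3]\C)=[CH2:5].O=[S:9]=O`, the forecaster thought that the ring should shed sulfur dioxide in a single motion. As drawn, from left to right, this step is a cheletropic loss of sulfur dioxide from a 3-sulfolene to a diene.

The reactant contains a five-membered ring. Its sulfur, S9, bears two oxygens and is bonded to C3 and C5. C3 carries a methyl group, C7 carries an acetyl group, and C6 and C7 share the ring double bond. On the way to the diene `[CH2:5]=[C:7](/[CH:6]=[CH:3]\C)C(C)=O` and sulfur dioxide, `O=[S:9]=O`, C3-S9 and C5-S9 break. C3-C6 and C7-C5 each rise to a double bond, and C6-C7 drops to a single bond.

The forecaster reasoned that both carbon-sulfur bonds would lengthen in the same motion. It argued that the methyl group on C3 should weaken the bond from that carbon to S9. A more substituted carbon would also stabilise the character developing there. C3-S9 was therefore expected to stretch further than C5-S9. The forecaster expected the acetyl group on C7 to conjugate with the developing diene. It reasoned that the acetyl and methyl groups should pull the barrier down relative to the bare parent ring. The forecaster judged that the carbon-sulfur bonds would be stretched but not gone at the saddle point. It also reasoned that the carbon-carbon distances of the diene would be only partly changed. From both points it concluded that the transition state would be central.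

Now to the calculation. The path runs in one stage. The height of the climb is the next question. Energies are given in electronic energy at PBE0-D3(BJ)/def2-SVP//B3LYP-D3(BJ)/def2-SVP in the gas phase, unless something else is named, and a barrier is counted from the reactant at its lowest located minimum. The calculation gives a barrier in electronic energy above the reactant at its lowest located minimum at PBE0-D3(BJ)/def2-SVP//B3LYP-D3(BJ)/def2-SVP in the gas phase that comes to 31.4 kcal/mol. On the height of the climb, the blind forecast of 30.0 kcal/mol for the barrier in electronic energy above the reactant at its lowest located minimum at PBE0-D3(BJ)/def2-SVP//B3LYP-D3(BJ)/def2-SVP in the gas phase was 1.4 kcal/mol too low, which counts as a hit. For the overall step, the two sides are separated by a reaction energy in electronic energy between the separate, relaxed molecules of the two sides at PBE0-D3(BJ)/def2-SVP//B3LYP-D3(BJ)/def2-SVP in the gas phase that comes to 24.0 kcal/mol.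

How far do the carbons part from sulfur? The path carries the methyl-bearing side from a C3-S9 distance of 1.86 Å at the reactant end of the path to a C3-S9 distance of 2.48 Å at the transition state. The forecast of 2.42 Å for C3-S9 was 0.06 Å too short, which counts as a hit. On the other side of the sulfur, the ring methylene goes from a C5-S9 distance of 1.84 Å at the reactant end of the path to a C5-S9 distance of 2.23 Å at the transition state. The forecast of 2.30 Å for C5-S9 was 0.07 Å too long, which counts as a hit. Side by side, C5-S9 at the transition state, 2.23 Å, is shorter than C3-S9, 2.48 Å.

Distances are one measure of the change, and electron distribution is another. By bond order is meant the Wiberg bond order in the IAO basis, by charge the IAO charge, at B3LYP-D3(BJ)/def2-SVP. Set against each other, the bond order of C5-S9 at the transition state, 0.39, is larger than that of C3-S9, 0.26. Across the carbon chain of the forming diene stand a C3-C6 bond order of 1.41 at the transition state, a C7-C5 bond order of 1.32 and a C6-C7 bond order of 1.42.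

The charges on the three atoms of the breaking bonds come next. Sulfur moves from a charge of 1.90 e on S9 at the reactant end of the path to a charge of 1.49 e on S9 at the transition state. The methyl-bearing carbon goes from a charge of -0.28 e on C3 at the reactant end of the path to a charge of -0.13 e on C3 at the transition state. The ring methylene goes from a charge of -0.45 e on C5 at the reactant end of the path to a charge of -0.34 e on C5 at the transition state.

The motion across the saddle point can be read from its vibration. The optimised structure has a single imaginary frequency of 311i cm-1. C3-S9 makes up 43% of the stretching of the two breaking bonds in the imaginary mode, and C5-S9 makes up 57% of the stretching of the two breaking bonds in the imaginary mode.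

What remains is the position of the transition state along the path. C3-S9 has covered 67% of the way to its product bond order at the transition state, and C5-S9 has covered 49% of the way to its product bond order. Counting both bonds, on average the two breaking bonds stand at 58% of their change in bond order. The blind forecast that the transition state would be central holds: this is a central transition state. A basis as small as def2-SVP describes oxidised sulfur poorly. PBE0-D3(BJ)/def2-SVP puts this step's barrier too low: on the same geometries ωB97M-V/def2-TZVP gives 38.5 kcal/mol.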